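`C[C:1](C)([OH:7])/[CH:8]=[CH:9]/O`

The bonds of this step change in a ring of four reacting atoms at the saddle point, C1, C8, C9 and O7: `C[C:1](C)([OH:7])/[CH:8]=[CH:9]/O>>C[C:1](C)=[CH:8][CH:9](O)[OH:7]`. The steps of one class all share one pattern of changing bonds between the same elements; in this step a carbon-oxygen bond forms, a carbon-oxygen bond breaks, a carbon-carbon single bond becomes a double bond and a carbon-carbon double bond becomes a single bond; the members are steps that start from one molecule, taken from two public data sets and computed anew. Membership goes by the changing bonds and by which of them share an atom, not by what else the molecule bears; the largest member has 10 non-hydrogen atoms. The reactant is an open-chain unsaturated diol of five carbon atoms. C1 is a saturated carbon that carries two methyl groups, the hydroxyl oxygen O7 and the alkene carbon C8. C8 bears one hydrogen and is joined by a trans double bond to C9. C9 bears one hydrogen and the second hydroxyl group of the molecule, which sits directly on the double bond. O7 and C9 are unbonded in the reactant, with C1 and C8 as the chain between them. The step transfers O7 from C1 to C9: C9-O7 forms and C1-O7 breaks. C9-C8 drops to a single bond, and C1-C8 rises to a double bond. In the product C9 is a saturated carbon bearing one hydrogen and two hydroxyl groups on the same atom, O7 among them, and C1 bears no oxygen and is the dimethyl-substituted end of the new double bond. One level throughout, B3LYP-D3(BJ)/def2-SVP, gas phase, geometries and harmonic frequencies included; in this class one molecule passes through the saddle point; each barrier is taken from the minimum at the reactant end of the path. To the electronic barrier is added the change in zero-point energy, the energy that a molecule's vibrations keep even at absolute zero. This step's barrier is 60.6 kcal/mol in electronic energy and 58.4 kcal/mol with zero-point energy: a correction of -2.2 kcal/mol. Among 284 steps of this class the correction runs from -3.2 kcal/mol to -1.6 kcal/mol in four cases of five, with -2.5 kcal/mol as its median; the step told here lies inside that range. Taking 2.5 kcal/mol off the electronic barrier of each of these steps gave the one with zero-point energy to within 0.9 kcal/mol in at least four cases in five: the margin to keep. Tried on this step: 60.6 kcal/mol with 2.5 kcal/mol taken off comes to 58.1 kcal/mol; the calculation gives 58.4 kcal/mol: 0.3 kcal/mol off, inside the margin.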